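Look at the chain `C=C(/[CH:1]=[C:8](/C)O)[NH:4]C` with me and read it as drawn. N4 carries a methyl group and a hydrogen, and it sits on a carbon that also bears a terminal methylene group. That same carbon is joined to C1, and C1 is doubly bonded to C8. C8 bears a methyl group and a hydroxyl group. What has to happen to reach `C=C1[CH-:1][C@@:8](C)(O)[N@H+:4]1C`? The N4-C8 bond forms, and that closes a ring of four atoms. As drawn, nothing leaves, so the product carries a positive formal charge on N4 and a negative one on C1.

What would you expect from these structures alone? The forecaster reasoned that a ring closure which separates charge without any surrounding medium should lead to a product of very high energy. It reasoned that the small ring should add to the cost. The forecaster judged C8 to be a poor target for attack, since its hydroxyl and methyl groups were thought to push electrons toward it. The forecaster held that N4 should be a weak attacker too, since it pictured the lone pair as shared with the neighbouring methylene group. The forecaster also expected the conjugation of the open chain to be given up on closure. A costly closure of this kind should have a transition state that looks like the ring, the forecaster argued. With only one new bond to make, it expected one maximum and no intermediate.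

Now walk along the path. Two conventions come first: the level is B3LYP-D3(BJ)/def2-SVP in the gas phase and the energies are given in electronic energy, unless something else is named; a barrier is counted from the minimum at the reactant end of the path; and by bond order is meant the Wiberg bond order in the IAO basis, by charge the IAO charge.

Where do N4 and C8 stand at the start of the stretch? The calculation finds that at 2% of the stretch of the path in which the bonds change the electronic energy at B3LYP-D3(BJ)/def2-SVP in the gas phase is 49.2 kcal/mol above the minimum at the reactant end of the path, with N4-C8 at 2.38 Å (bond order 0.05). Keep your eye on that same pair of atoms at the other end, where at 98% of that stretch the energy is 59.8 kcal/mol, with N4-C8 at 1.69 Å (bond order 0.73).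

Where is the top between these two points? According to the calculation, the transition state lies at 64% of the stretch of the path in which the bonds change. On the position of that point: the blind forecast that the transition state would be late holds: judged by how far the bond changes have come, the transition state is late. On the course of the path: the forecast that the path would run in one stage holds: along the path the bonds change in one stage.

How high is the top? The calculation gives a 63.6 kcal/mol barrier in electronic energy above the minimum at the reactant end of the path at B3LYP-D3(BJ)/def2-SVP in the gas phase. Single-point energies on the same geometries give a 62.1 kcal/mol barrier in electronic energy above the minimum at the reactant end of the path at ωB97M-V/def2-TZVP//B3LYP-D3(BJ)/def2-SVP in the gas phase. On the height: the blind forecast of 50.0 kcal/mol for the barrier in electronic energy above the minimum at the reactant end of the path at B3LYP-D3(BJ)/def2-SVP in the gas phase came out 13.6 kcal/mol too low.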